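The forecaster could see the drawn structures, the bonds that change, the level and the medium, and it could see no number from the calculation. The step as drawn is `CC[N:8]=[N+:3]=[N-:6].CS(=O)(=O)[C:2](C)=[CH2:7]>>CC[N:8]1[N:3]=[N:6][CH2:7][C@@:2]1(C)S(C)(=O)=O`. As drawn, from left to right, this step is a 1,3-dipolar cycloaddition of an azide to an alkene. Partner A is `CC[N:8]=[N+:3]=[N-:6]`, which bears N3, N6 and N8, and partner B is `[CH2:7]=[C:2](C)S(C)(=O)=O`, which bears C2 and C7. Reading the drawing as a chemist reads a reaction scheme, N8 carries the ethyl group and N6 is the free end of the azide chain, with N3 in the middle. On the alkene, C2 carries a methyl group and the methylsulfonyl group, and C7 is the methylene end. N8-C2 and N6-C7 form, and the product is the ring `CCN1N=NC[C@@]1(C)S(C)(=O)=O`, with five atoms in the ring.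

The forecaster reasoned that the sulfonyl group on C2 would pull density out of the double bond. It expected this to leave C7 as the more electrophilic end of the alkene. It mistook N6 for the end of the azide that supplies the electrons, though an azide's nucleophilic end is the substituted nitrogen, here N8, and so it thought N6-C7 should be the shorter of the two forming bonds. The forecaster judged that N8-C2 should stay longer, since C2 would end up quaternary and, on that view of the azide, the electronic match would be weaker there. It guessed one length for each of these two bonds.

For the height of the climb, the forecaster reasoned that the azide would have to bend and the alkene begin to pyramidalize before orbital overlap paid that cost back. The sulfonyl group should help by lowering the acceptor level of the alkene. The methyl group and the size of the sulfonyl group should add cost at N8-C2. The forecaster expected counting from the complex, and not from the separated molecules, to add to the figure. The forecaster concluded that the transition state would be central, since both forming bonds should still be long while the azide should already be bent and the alkene partly pyramidalized.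

The calculation then takes over from the drawing. The path has a single stage, and its saddle point has a single imaginary frequency of 399i cm-1. Of the stretching of the two forming bonds in the imaginary mode, N6-C7 makes up 67%. The optimised structure has an N6-C7 distance of 2.02 Å at the transition state. The forecast of 2.10 Å for N6-C7 was 0.08 Å too long, which counts as a hit. At the carbon with the two substituents, the structure has an N8-C2 distance of 2.13 Å. For the bond onto that substituted carbon, the forecast of 2.40 Å for N8-C2 was 0.27 Å too long. For scale, the ring in the product has an N6-C7 distance of 1.48 Å at the product end of the path and an N8-C2 distance of 1.45 Å.

Distances give one view of the saddle point, and bond orders give another. The bond orders are of Wiberg's kind, in the IAO basis and the charges are IAO charges, at B3LYP-D3(BJ)/def2-SVP. The bond order of N8-C2 at the transition state, 0.34, is smaller than that of N6-C7, 0.44. The bonds already present in the two molecules stand at N8-N3 with a bond order of 1.46 at the transition state, N3-N6 with a bond order of 2.03 and C2-C7 with a bond order of 1.48. N8-C2 stands at 34% of its change in bond order, and N6-C7 stands at 44% of its change in bond order. On average the two forming bonds stand at 39% of their change in bond order. On the look of the saddle point, the blind forecast that the transition state would be central does not hold: the transition state is early.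

That leaves the energy. Energies are given in electronic energy at ωB97M-V/def2-TZVP//B3LYP-D3(BJ)/def2-SVP in the gas phase and a barrier is counted from the complex of the two partners, unless something else is named. The ring closure comes with a reaction energy of -23.0 kcal/mol in electronic energy between the minima at the two ends of the path at ωB97M-V/def2-TZVP//B3LYP-D3(BJ)/def2-SVP in the gas phase. Which pair of orbitals lies closest in energy? The gap from the HOMO of partner A to the LUMO of partner B at B3LYP-D3(BJ)/def2-SVP, 6.0 eV, is smaller than the gap from the HOMO of partner B to the LUMO of partner A at B3LYP-D3(BJ)/def2-SVP, 7.0 eV. And what does it cost to bend each molecule into its saddle-point shape? The electronic distortion energy of partner A at B3LYP-D3(BJ)/def2-SVP in the gas phase, 22.8 kcal/mol, is larger than that of partner B, 11.1 kcal/mol. The last question is how high the climb stands from the complex. Level after level on the same structures (the saddle point and the minima on both sides, from B3LYP-D3(BJ)/def2-SVP), the barrier in electronic energy above the complex of the two partners in the gas phase reads 17.7 kcal/mol at B3LYP-D3(BJ)/def2-SVP, 20.4 kcal/mol at M06-2X/6-31G(d), 18.4 kcal/mol at PBE0-D3(BJ)/def2-TZVP, 21.8 kcal/mol at ωB97X-D/6-311+G(d,p) and 21.8 kcal/mol at ωB97M-V/def2-TZVP. The blind forecast of 22.0 kcal/mol for the barrier in electronic energy above the complex of the two partners at ωB97M-V/def2-TZVP//B3LYP-D3(BJ)/def2-SVP in the gas phase was 0.2 kcal/mol too high, which counts as a hit.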